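`COC(=O)[C:9]1=[C:5](c2cccc(Cl)c2)[CH2:4][N:1]=[N:3][CH2:7]1`

The bonds to follow are C4-N1, C7-N3, C4-C5, C9-C7, N3-N1 and C5-C9, in the reaction `COC(=O)[C:9]1=[C:5](c2cccc(Cl)c2)[CH2:4][N:1]=[N:3][CH2:7]1>>COC(=O)[C:9]([C:5](c1cccc(Cl)c1)=[CH2:4])=[CH2:7].[N:1]#[N:3]`. The step drawn here, read from left to right, is a retro-Diels-Alder loss of dinitrogen from a 3,6-dihydropyridazine to a diene. The reactant is one molecule built on a six-membered ring of four carbon atoms and two nitrogen atoms, closed in the order N1, N3, C7, C9, C5, C4 and back to N1. Two double bonds stand in this ring as drawn: N3-N1 between the two nitrogen atoms, and C5-C9 between two carbon atoms. C4 and C7 are methylene carbons, each bearing two hydrogen atoms. C4 is joined to N1 and to C5, while C7 is joined to N3 and to C9. Neither nitrogen atom bears a hydrogen atom or a substituent, and no atom carries a formal charge. C9 bears a methyl ester group through its carbonyl carbon, and C5 bears a phenyl ring with a chlorine atom in the meta position. These two substituents therefore stand on neighbouring ring carbons, and their own bonds are untouched by the step. C4-N1 and C7-N3 break in the same step, which opens the ring at both methylene carbons. The list of changes contains no bond between atoms that were unbonded in the reactant. C4-C5 rises to a double bond, C9-C7 rises to a double bond, C5-C9 drops to a single bond, and N3-N1 rises to a triple bond. The two nitrogen atoms depart as free dinitrogen, and the carbon skeleton remains as an open chain in which C4 and C7 are terminal methylene carbons of the two new double bonds, with the aryl ring on C5 and the ester group on C9.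

Counted from the reactant at its lowest located minimum: electronic energies, gas phase, geometries from B3LYP-D3(BJ)/def2-SVP throughout. -0.6 kcal/mol: by so much this step's barrier moves from B3LYP/def2-SVP, 11.0 kcal/mol, to B3LYP-D3(BJ)/def2-SVP, 10.4 kcal/mol. The 326 steps of its class computed alike show -0.2 kcal/mol in the median for that change, eight of ten between -0.8 kcal/mol and +0.4 kcal/mol: this step lies inside that span. Between B3LYP/def2-SVP and B3LYP-D3(BJ)/def2-SVP the class's median move is small, -0.2 kcal/mol: on a next step of this class computed alike it is the allowance that counts: 0.6 kcal/mol around the barrier at B3LYP/def2-SVP with the median added, as in eight of ten or more of these steps. On this step itself 11.0 kcal/mol with the median added gives 10.8 kcal/mol, 0.4 kcal/mol from the 10.4 kcal/mol at B3LYP-D3(BJ)/def2-SVP: within that allowance.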